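`[H]/N=c1/cn[cH:2][cH:5][o:13]1>>[H]/N=C1/C=N[CH2:2][C-:5]=[O+:13]1` is a short story in bonds. One bond forms, C2-H5, and one bond breaks, C5-H5. The hydrogen H5 leaves C5 and lands on the neighbouring carbon C2. The starting molecule is a six-membered ring holding one oxygen, O13, one nitrogen and four carbons. The other carbon neighbour of O13, the one that is not C5, carries an imine group outside the ring: a nitrogen double-bonded to that ring carbon and bearing one hydrogen. Going on round the ring there is a carbon with one hydrogen, then the ring nitrogen, then C2, then C5, and C5 is tied back to O13. C2 and C5 each bear one hydrogen at the outset. In the product C2 is a methylene carbon with two hydrogens, and C5 has none. C2-C5 drops to a single bond. C5-O13 rises to a double bond. The drawing puts a formal negative charge on C5 and a formal positive charge on O13, and neither charge was there in the starting molecule. The ring itself stays closed, the imine group outside it is untouched, and the ring nitrogen is now drawn with a double bond to the carbon on its other side. At the saddle point C2, H5 and C5 make up a ring of three, and O13 stands outside it.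

`C[C:7](=[C:11](N)N)[NH:9][CH2:12][OH:4]>>C/[C:7]([C:11](N)(N)[OH:4])=[NH+:9]/[CH2-:12]` starts from an open chain. Again one bond forms, C11-O4, and one bond breaks, C12-O4. Here a whole hydroxyl group, O4 with its hydrogen still on it, moves from C12 to C11. The starting molecule is built round a carbon-carbon double bond. C7 carries a methyl group and the nitrogen N9; C11 carries two amino groups. N9 bears one hydrogen and a hydroxymethyl group, which is C12 with two hydrogens and O4. In the product C11 holds four single bonds: to the two amino groups, to the hydroxyl oxygen O4 and to C7. C11-C7 drops to a single bond. N9-C7 rises to a double bond. N9 keeps its hydrogen and is drawn with a formal positive charge. C12, left with two hydrogens and N9 for company, is drawn with a formal negative charge. The bond between C12 and N9 is drawn single on both sides of the arrow. At the saddle point the reacting atoms O4, C12, N9, C7 and C11 make up a ring of five.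

Side by side, the two have things in common. Each moves one group from one atom to another within a single molecule. Each trades one broken bond for one new bond. Each ends in a product drawn with a plus and a minus charge that the starting material did not have, and in both the negative charge is drawn on the carbon that gave the group up. They part company in much else. The first reaction keeps a six-membered ring throughout and passes a bare hydrogen to the adjacent carbon. The second reaction is open-chain, carries a hydroxyl group to a carbon three bonds along the chain, and leaves every hydrogen on the atom where it began. The positive charge is drawn on oxygen in the first reaction and on nitrogen in the second.

Sorting the pair by what moves, one or more of the bonds that form or break in the first reaction end at a hydrogen atom, in the second reaction none does; both start from one molecule and end as one.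

Each barrier is counted from the minimum at the reactant end of the path; all stand at ωB97M-V/def2-TZVP on geometries from B3LYP-D3(BJ)/def2-SVP in the gas phase. Zero-point and thermal terms come from a frequency calculation at B3LYP-D3(BJ)/def2-SVP, at 298.15 K. The first reaction's barrier in kcal/mol: electronic energy 69.8; with zero-point energy 66.2; enthalpy 66.2; free energy (harmonic, 1 atm) 66.1; free energy (low modes after Grimme, 1 M) 66.1. For the second reaction, in kcal/mol: 69.3 in electronic energy, 66.9 with zero-point energy, 66.2 as an enthalpy, 68.6 as a free energy (harmonic, 1 atm), 68.0 as a free energy (low modes after Grimme, 1 M). From 1 atm to 1 M neither free-energy barrier moves: in each reaction one species becomes one saddle point. What is left of the last step once the standard state is set aside, about +0.1 in the first reaction and about -0.7 kcal/mol in the second, is the low modes' treatment after Grimme.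

For the hydrogen shift and the hydroxyl shift the calculation finds that zero-point energy shifts the first reaction's barrier by -3.6 and the second reaction's by -2.4 kcal/mol; 1.2 kcal/mol lies between the two steps, and the lower one is the first reaction's. Counted off the drawings, the ring compound has four bonds to hydrogen and the open chain eleven, and in the computed spectra above 2,500 cm-1 the first reaction has four modes in the reactant and three at the saddle point, the second eleven and eleven; in both the first count equals the number of bonds to hydrogen atoms. C5-H5 is the bond to hydrogen that breaks, and by the computed split of the two zero-point steps the modes above 2,500 cm-1 give -4.7 in the first reaction and -0.5 kcal/mol in the second, 4.2 kcal/mol apart, the lower in the first reaction; all other modes together give +1.1 in the first and -1.9 kcal/mol in the second. Among computed pairs built like the one drawn above, the zero-point step is the lower where a hydrogen is among the atoms whose bonds form or break, as in 79 of 100 pairs of this kind. The modes above 2,500 cm-1 are the stretches of the bonds to hydrogen; in the first reaction the hydrogen whose bond breaks has no such stretch at the saddle point, and that stretch's zero-point energy comes off the barrier. Among the 830 reactions from one molecule, where a hydrogen goes from carbon to carbon, the zero-point step has a median of -3.7 and its first and last tenth at -5.2 and -2.7 kcal/mol: the first reaction's, -3.6 kcal/mol, lies between these two tenths. Among the 206 reactions from one molecule with no hydrogen among the atoms whose bonds form or break, whose changing bonds close a ring of five, the zero-point step has a median of -2.5 and its first and last tenth at -4.4 and -0.4 kcal/mol: the second reaction's, -2.4 kcal/mol, lies between these two tenths. Ring compound against open chain, the computed result is that in electronic energy the two barriers lie within 1.0 kcal/mol of each other; in free energy (low modes after Grimme, 1 M) the second reaction's is the higher by 1.9 kcal/mol.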